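The forecaster had the drawn structures, the list of bonds that change, the method and the medium. It had no energy, no geometry and no charge from the calculation. What anyone can read off the drawings comes first. To name the two molecules: partner A is `NN[CH:6]([NH2:8])[OH:2]`, which bears O2, C6, H2 and N8, and partner B is `[CH2:4]=[C:5](C)N`, which bears C4 and C5. In partner A the carbon C6 carries a hydroxyl group made of O2 and H2, the amino group N8, and a hydrazino group. In partner B the methylene carbon C4 is doubly bonded to C5, and C5 also carries a methyl group and an amino group. On going to `C[C:5]([CH3:4])(N)[NH2:8]` and `NN[CH:6]=[O:2]`, C4-H2 forms and C5-N8 forms, while H2-O2 breaks and N8-C6 breaks. C6-O2 rises to a double bond and C5-C4 drops to a single bond. The reacting atoms make up a ring of six at the transition state.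

From these drawings the forecaster pictured one cyclic flow of electrons around that ring. It reasoned that C4 would pick up H2 from the hydroxyl group, that C5 would then be open to capture by N8, and that the lone pair on O2 would push N8 off C6. The forecaster thought that a gas-phase transfer of this kind should cost something because several bonds reorganise at once and the partners must line up in a ring. It expected the amino group on C5 to ease the hydrogen pick-up at C4, and it expected the hydrazino group and O2 to help expel N8. The barrier it guessed was therefore one it would call moderate. For the geometry, the forecaster expected the hydrogen to be partway across, with H2-O2 stretched to some degree. It thought that N8-C6 should be stretched more than that, since this bond would break as the carbonyl group appears. The forecaster concluded that changes of like degree on both sides should place the transition state about midway between the two ends.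

Now to the optimised structures, starting with the hydroxyl group. The path starts with H2-O2 measuring 0.98 Å at the reactant end of the path, and the saddle point has H2-O2 measuring 1.60 Å at the transition state. On this length, the forecast of 1.25 Å for H2-O2 came out 0.35 Å too short. The hydrogen has to arrive somewhere, and the optimised saddle point shows C4-H2 measuring 1.17 Å, against C4-H2 measuring 1.10 Å at the product end of the path.

The amino group that is to leave C6 is the next thing to look at. The starting complex has N8-C6 measuring 1.46 Å at the reactant end of the path, and at the top of the path one finds N8-C6 measuring 1.55 Å at the transition state. The forecast of 2.00 Å for N8-C6 came out 0.45 Å too long. At its new home on partner B, the geometry has C5-N8 measuring 2.36 Å, to be set beside C5-N8 measuring 1.49 Å at the product end of the path.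

How high does the ring of six sit? On conventions, what follows is electronic energy at ωB97M-V/def2-TZVP on geometries from B3LYP-D3(BJ)/def2-SVP in the gas phase wherever nothing else is named, with each barrier counted from the complex of the two partners. Partner A and partner B both have to be bent into shape, and the 86.4 kcal/mol of electronic energy to distort partner A, the 22.0 kcal/mol of electronic energy to distort partner B and the electronic interaction energy of -80.3 kcal/mol between them add up to the barrier of 28.1 kcal/mol in electronic energy above the separated molecules at B3LYP-D3(BJ)/def2-SVP in the gas phase. The climb itself comes out as a barrier of 44.7 kcal/mol in electronic energy above the complex of the two partners at ωB97M-V/def2-TZVP//B3LYP-D3(BJ)/def2-SVP in the gas phase. As for that height, the blind forecast of 28.0 kcal/mol for the barrier in electronic energy above the complex of the two partners at ωB97M-V/def2-TZVP//B3LYP-D3(BJ)/def2-SVP in the gas phase came out 16.7 kcal/mol too low. Beyond the saddle point the calculation finds a -19.6 kcal/mol reaction energy in electronic energy between the minima at the two ends of the path at ωB97M-V/def2-TZVP//B3LYP-D3(BJ)/def2-SVP in the gas phase.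

There remains the question of where along the way the saddle point lies. A word on the yardstick: the bond orders are of Wiberg's kind, in the IAO basis and the charges are IAO charges, at B3LYP-D3(BJ)/def2-SVP. For the hydrogen transfer, H2-O2 has covered 78% of the way to its product bond order at the transition state, and C4-H2 has covered 74% of the way to its product bond order. For the amino group, N8-C6 has covered 16% of the way to its product bond order, and C5-N8 has covered 21% of the way to its product bond order. Over all four, on average the four forming and breaking bonds stand at 47% of their change in bond order. Regarding the position, the blind forecast that the transition state would be central holds: this is a central transition state.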